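`COC/[CH:2]=[CH:6]/[CH:5]=[CH2:3].N#C/[CH:9]=[CH:7]/Cl`

Two new bonds have to be made, C3-C7 and C2-C9, and nothing has to be broken outright. The diene `COC/[CH:2]=[CH:6]/[CH:5]=[CH2:3]` offers its ends C3 and C2; the alkene `N#C/[CH:9]=[CH:7]/Cl` offers C7, which bears the chlorine, and C9, which bears the cyano group. As the drawings go, C3-C5 drops to a single bond, C6-C2 drops to a single bond, and C7-C9 drops to a single bond, while C5-C6 rises to a double bond. The product `COC[C@@H:2]1[CH:6]=[CH:5][CH2:3][C@H:7](Cl)[C@H:9]1C#N` is a cyclohexene with the methoxymethyl group on C2, next to the carbon that carries the cyano group.

At the saddle point the reacting atoms form a ring of six atoms, and the approach is exo. This structure, and the minima on both sides of it, were optimised at B3LYP-D3(BJ)/def2-SVP in the gas phase. The other two levels are single points on those same structures.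

For anybody planning around such a number, the questions are plain. How high is the barrier for this cycloaddition? By how much does the answer differ when the energy is taken again at another level?

A word on conventions before any energy: energies are given in electronic energy at B3LYP-D3(BJ)/def2-SVP in the gas phase, unless something else is named, and a barrier is counted from the separated molecules.

Start with the differences, keeping the same functional and changing only the basis set. Here, set against B3LYP-D3(BJ)/def2-SVP, B3LYP-D3(BJ)/def2-TZVP//B3LYP-D3(BJ)/def2-SVP raises the barrier, counted from the separated molecules, by 3.7 kcal/mol, both in electronic energy in the gas phase.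

Next the original basis set is kept and the functional is changed. In that case, set against B3LYP-D3(BJ)/def2-SVP, ωB97X-D/def2-SVP//B3LYP-D3(BJ)/def2-SVP raises the barrier, counted from the separated molecules, by 4.4 kcal/mol, both in electronic energy in the gas phase.

Now the barriers themselves, in the same order of levels. The geometry's own level has a barrier of 10.9 kcal/mol in electronic energy above the separated molecules at B3LYP-D3(BJ)/def2-SVP in the gas phase. The single point with the other basis set comes out as a barrier of 14.7 kcal/mol in electronic energy above the separated molecules at B3LYP-D3(BJ)/def2-TZVP//B3LYP-D3(BJ)/def2-SVP in the gas phase. The single point with the other functional yields a barrier of 15.4 kcal/mol in electronic energy above the separated molecules at ωB97X-D/def2-SVP//B3LYP-D3(BJ)/def2-SVP in the gas phase.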